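Which bonds go when this oxygen-bridged molecule comes apart, and what stands on each side once it has?

Start with the groups on and beside the reacting atoms, in the reaction as drawn: `N#Cc1ccc([C@:9]23O[C@H:5]([CH:4]=[CH:2]2)[C:1](C(F)(F)F)=[C:3]3C(F)(F)F)cc1>>N#Cc1ccc(-[c:9]2o[cH:5][c:1](C(F)(F)F)[c:3]2C(F)(F)F)cc1.[CH:2]#[CH:4]`. As drawn, from left to right, this step is a retro-Diels-Alder loss of an alkyne from a 7-oxanorbornadiene to a furan.

The bridgehead C9 carries a phenyl ring, and that ring bears a cyano group at its para position. The other bridgehead, C5, carries a hydrogen. An oxygen bridges C9 and C5, and two carbon bridges span the same pair of atoms. In one of them, C1 and C3 share a double bond, each carries a trifluoromethyl group, C1 is bonded to C5 and C3 is bonded to C9. In the other, C2 and C4 share a double bond, each carries one hydrogen, C2 is bonded to C9 and C4 is bonded to C5.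

Two molecules stand on the product side. One is a furan whose oxygen is bonded to C9 and C5, with C3 and C1 completing the ring; it has the cyanophenyl group at C9 and trifluoromethyl groups at C3 and C1. The other is acetylene, made up of C2 and C4 with their hydrogens.

Two bonds break: C9-C2 and C5-C4. No new bond joins two atoms that were apart in the reactant. The other changes lie in bonds already present. With the furan drawn in alternating bonds, C9-C3 rises to a double bond, C1-C5 rises to a double bond and C3-C1 drops to a single bond. In the acetylene, C4-C2 rises to a triple bond.

Each reaction energy is taken between the separate, relaxed molecules of the two sides; both levels are run on one set of geometries, from B3LYP-D3(BJ)/def2-SVP; electronic energies in the gas phase are used throughout. For this step the calculation gives a reaction energy of 9.3 kcal/mol at M06-2X/def2-TZVP and of 14.9 kcal/mol at ωB97M-V/def2-TZVP: a shift of +5.6 kcal/mol. Over 242 counted steps of this class, the median shift is +4.5 kcal/mol and eight of ten fall between +3.7 kcal/mol and +5.5 kcal/mol; this step is among those counted and lies over that span. For a further step in this class, the reaction energy at ωB97M-V/def2-TZVP is estimated as the one at M06-2X/def2-TZVP plus 4.5 kcal/mol; 1.0 kcal/mol is the margin (how far that span reaches from its median); what the margin covers is the shift's spread among the counted steps, not the error of either level. For this step the rule yields 9.3 kcal/mol plus 4.5 kcal/mol, that is 13.8 kcal/mol, against 14.9 kcal/mol at ωB97M-V/def2-TZVP, 1.1 kcal/mol away, outside the margin.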